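Notes to self on this step. The forecaster could see the two structures, the bonds that change, the level and the medium. It could see no energy, no distance, no bond order and no charge from the calculation.

The reaction as drawn: `COC(OC)/[C:3](C)=[S+:9]/[O-:2].FC(F)(F)[C:5]#[CH:4]>>COC(OC)[C@:3]1(C)[S:9][O:2][C:5](C(F)(F)F)=[CH:4]1`.

The step drawn here, read from left to right, is a 1,3-dipolar cycloaddition of a sulfine (a thiocarbonyl oxide) to an alkyne.

Partner A is `COC(OC)/[C:3](C)=[S+:9]/[O-:2]`, which bears O2, C3 and S9, and partner B is `[CH:4]#[C:5]C(F)(F)F`, which bears C4 and C5.

Reading the drawing: C3 carries a methyl group and a dimethoxymethyl group and is double-bonded to S9, and S9 carries O2. S9 has a formal positive charge and O2 a formal negative charge. In partner B, C5 carries the trifluoromethyl group, C4 is the terminal carbon with its hydrogen, and a triple bond joins the two. Going to the product, C3-C4 forms and O2-C5 forms. That closes a five-membered ring of C3, S9, O2, C5 and C4. C3-S9 drops to a single bond, and C4-C5 drops to a double bond.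

The forecaster reasoned that C3 would be hard to reach, since it would become a quaternary center with two groups already in place. The forecaster expected C3-C4 to stay long at the transition state for that reason. The forecaster reasoned that the trifluoromethyl group would pull electron density from C5 and make it the more electrophilic alkyne carbon, a ranking that is probably mistaken, since this group normally makes the far carbon, C4, the more electrophilic one. The forecaster thought that O2 would be a small, electron-rich attacker for C5. The forecaster concluded that O2-C5 would be the more advanced of the two forming bonds. The barrier should come from two opposing sides. A polarized, easily bent sulfur-oxygen fragment and an electron-poor alkyne should help. The approach to C3, the loss of the alkyne's linear shape and the lower reactivity of alkynes next to alkenes should each add cost. The forecaster judged that the energy released on ring closure would keep the transition state from being late, and it concluded that the transition state would be central.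

Now for the geometry. In the calculation, the path runs in one stage. The saddle point has a C3-C4 distance of 2.18 Å at the transition state. The forecast of 2.35 Å for C3-C4 came out 0.17 Å too long. Turning to the oxygen end of the new ring, the optimised structure has an O2-C5 distance of 2.16 Å. The forecast of 2.05 Å for O2-C5 came out 0.11 Å too short, which counts as a hit. The finished ring has a C3-C4 distance of 1.51 Å at the product end of the path and an O2-C5 distance of 1.35 Å.

Next, the electronic side of the same structures. Bond orders are Wiberg bond orders in the IAO basis and charges are IAO charges, at B3LYP-D3(BJ)/def2-SVP. Back at the saddle, the two new contacts carry a bond order of 0.35 for C3-C4 at the transition state and a bond order of 0.28 for O2-C5. The other three bonds of the forming ring carry a bond order of 1.29 for C3-S9, a bond order of 2.48 for C4-C5 and a bond order of 1.17 for S9-O2. Progress is the next question: C3-C4 has made 35% of its change in bond order, and O2-C5 has made 26% of its change in bond order. By this measure, the forecast that O2-C5 would be the more advanced forming bond does not hold. On average the two forming bonds stand at 31% of their change in bond order, with a synchronicity of 0.86 at the transition state. That brings up the look of the transition state: the blind forecast that the transition state would be central does not hold: the transition state is early.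

For the charges, the path begins with -0.78 e on O2 at the reactant end of the path and comes to -0.69 e on O2 at the transition state. At the carbon end of partner A it begins with -0.22 e on C3 at the reactant end of the path and comes to -0.12 e on C3 at the transition state. On partner B the terminal carbon goes from -0.16 e on C4 at the reactant end of the path to -0.19 e on C4 at the transition state. Its neighbour goes from -0.09 e on C5 at the reactant end of the path to -0.03 e on C5 at the transition state.

Frontier orbitals: partner A has the HOMO of partner A at -6.7 eV at B3LYP-D3(BJ)/def2-SVP and the LUMO of partner A at -2.0 eV at B3LYP-D3(BJ)/def2-SVP. Partner B has the HOMO of partner B at -8.9 eV at B3LYP-D3(BJ)/def2-SVP and the LUMO of partner B at -0.3 eV at B3LYP-D3(BJ)/def2-SVP. The gap from the HOMO of partner A to the LUMO of partner B at B3LYP-D3(BJ)/def2-SVP, 6.3 eV, is smaller than the gap from the HOMO of partner B to the LUMO of partner A at B3LYP-D3(BJ)/def2-SVP, 6.9 eV.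

Time for energies. From here on, energies are given in electronic energy at ωB97M-V/def2-TZVP//B3LYP-D3(BJ)/def2-SVP in the gas phase, unless something else is named, and a barrier is counted from the complex of the two partners. Across the whole step the calculation has a reaction energy of -49.6 kcal/mol in electronic energy between the minima at the two ends of the path at ωB97M-V/def2-TZVP//B3LYP-D3(BJ)/def2-SVP in the gas phase. Pulling the partners into their saddle-point shapes has a price, and the electronic distortion energy of partner A at B3LYP-D3(BJ)/def2-SVP in the gas phase, 16.0 kcal/mol, is larger than that of partner B, 8.5 kcal/mol. The 16.0 kcal/mol of electronic energy to distort partner A, the 8.5 kcal/mol of electronic energy to distort partner B and the electronic interaction energy of -14.0 kcal/mol between them add up to the barrier of 10.5 kcal/mol in electronic energy above the separated molecules at B3LYP-D3(BJ)/def2-SVP in the gas phase. The height to remember for this step is a 25.7 kcal/mol barrier in electronic energy above the complex of the two partners at ωB97M-V/def2-TZVP//B3LYP-D3(BJ)/def2-SVP in the gas phase. The blind forecast of 20.0 kcal/mol for the barrier in electronic energy above the complex of the two partners at ωB97M-V/def2-TZVP//B3LYP-D3(BJ)/def2-SVP in the gas phase came out 5.7 kcal/mol too low.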